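What actually changes in `C[O:9][C:3][CH2:8]c1ccco1>>C[O:9]/[CH:3]=[CH:8]\c1ccco1`?

H8-C3 has to be made and H8-C8 has to be broken. The step drawn here, read from left to right, is a 1,2-shift of hydrogen in a singlet carbene. The left side is a carbene: C3 has two bonded neighbours, O9 of a methoxy group and C8, and it bears no hydrogen. C8 is a methylene carbon bearing H8, a second hydrogen and a furan ring, joined through the ring carbon next to the ring oxygen. The right side is an enol ether, an isomer of the carbene. C8-C3 rises to a double bond. C3 now bears O9, the former H8 and C8, while C8 bears its remaining hydrogen and the furan ring. Across that double bond, as drawn, the methoxy group and the furan ring stand cis to each other.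

Reaction energies are differences between the reactant and the product, each at its lowest located minimum; the geometries come from B3LYP-D3(BJ)/def2-SVP and stay the same at both levels; all energies are electronic energies in the gas phase. At B3LYP-D3(BJ)/def2-SVP this step's reaction energy is -48.9 kcal/mol; at ωB97M-V/def2-TZVP it is -43.5 kcal/mol; the shift is +5.4 kcal/mol. In this class, with 117 steps counted, the shift has its median at +3.7 kcal/mol; +2.6 kcal/mol to +5.4 kcal/mol holds eight of ten; this step, one of those counted, lies at the upper end of that span. For a further step of this class, the reaction energy at ωB97M-V/def2-TZVP is estimated as the one at B3LYP-D3(BJ)/def2-SVP plus 3.7 kcal/mol, usually to within 1.7 kcal/mol, as far as that span reaches from the median; that margin is on the change of level alone. For this step the rule yields -48.9 kcal/mol plus 3.7 kcal/mol, that is -45.2 kcal/mol; the value computed at ωB97M-V/def2-TZVP is -43.5 kcal/mol; the two values lie 1.7 kcal/mol apart, inside the margin.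

How often such an estimate holds was counted on some computed cases of the class; for further cases it may hold less often.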